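How high is the barrier of `Fc1ccccc1[C:4]#[N+:1][S-:8].C[C:7]#[C:6]Br>>C[c:7]1[s:8][n:1][c:4](-c2ccccc2F)[c:6]1Br`, how long are C4-C6 and S8-C7 at the transition state, and where on the path does that transition state lie?

The forecaster thought straight away of a highly reactive dipole with a soft sulfur end. The step drawn here, read from left to right, is a 1,3-dipolar cycloaddition of a nitrile sulfide to an alkyne. Partner A is `Fc1ccccc1[C:4]#[N+:1][S-:8]`, which bears N1, C4 and S8, and partner B is `C[C:7]#[C:6]Br`, which bears C6 and C7. In partner A, C4 is triply bonded to N1, N1 carries S8, and C4 also carries the fluorophenyl ring. In partner B, C6 and C7 are joined by a triple bond, with the bromine on C6 and the methyl group on C7. C4-C6 and S8-C7 are the new bonds. The product as drawn contains a five-membered ring.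

The forecaster judged that the dipole lay high in energy and that partner B was not strongly activated. It reasoned that the bromine would lower the acceptor orbital of partner B somewhat and that the methyl group would donate mildly. The forecaster inferred a definite figure for the barrier from these points. The forecaster reasoned that C4-C6 would be the tighter and more covalent contact. It expected S8-C7 to sit looser because sulfur was a large soft atom with a long final bond. The forecaster argued that forming the ring would be strongly exothermic, and it concluded that the transition state would be early. Both forming bonds should then stay distant from their final lengths.

Now the calculation. For its energies, barriers are counted from the separated molecules; unless something else is named they are given in electronic energy, in the gas phase, at ωB97M-V/def2-TZVP//B3LYP-D3(BJ)/def2-SVP. The separated partners come first, with their frontier orbitals. Partner A has the HOMO of partner A at -5.8 eV at B3LYP-D3(BJ)/def2-SVP and the LUMO of partner A at -2.1 eV at B3LYP-D3(BJ)/def2-SVP. Partner B has the HOMO of partner B at -6.9 eV at B3LYP-D3(BJ)/def2-SVP and the LUMO of partner B at 0.3 eV at B3LYP-D3(BJ)/def2-SVP. Of the two possible pairings, the gap from the HOMO of partner B to the LUMO of partner A at B3LYP-D3(BJ)/def2-SVP, 4.8 eV, is smaller than the gap from the HOMO of partner A to the LUMO of partner B at B3LYP-D3(BJ)/def2-SVP, 6.1 eV.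

Reaching the transition state costs both molecules energy, and the electronic distortion energy of partner A at B3LYP-D3(BJ)/def2-SVP in the gas phase, 12.1 kcal/mol, and that of partner B, 12.7 kcal/mol, are about the same. Against this cost stands an electronic interaction energy of -16.0 kcal/mol between the two distorted partners at the transition state at B3LYP-D3(BJ)/def2-SVP in the gas phase. The 12.1 kcal/mol of electronic energy to distort partner A, the 12.7 kcal/mol of electronic energy to distort partner B and the electronic interaction energy of -16.0 kcal/mol between them add up to the barrier of 8.8 kcal/mol in electronic energy above the separated molecules at B3LYP-D3(BJ)/def2-SVP in the gas phase. For the height of the step on the reference method, the calculation gives a barrier of 12.2 kcal/mol in electronic energy above the separated molecules at ωB97M-V/def2-TZVP//B3LYP-D3(BJ)/def2-SVP in the gas phase. The blind forecast of 17.0 kcal/mol for the barrier in electronic energy above the separated molecules at ωB97M-V/def2-TZVP//B3LYP-D3(BJ)/def2-SVP in the gas phase was 4.8 kcal/mol too high. Over the whole step, the computed result is a reaction energy in electronic energy between the separate, relaxed molecules of the two sides at ωB97M-V/def2-TZVP//B3LYP-D3(BJ)/def2-SVP in the gas phase that comes to -89.9 kcal/mol.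

Next comes the geometry of the saddle point. The optimised structure has a C4-C6 distance of 2.37 Å at the transition state. The forecast of 2.25 Å for C4-C6 was 0.12 Å too short, which counts as a hit. At the sulfur end the same structure shows an S8-C7 distance of 2.73 Å. The forecast of 2.55 Å for S8-C7 was 0.18 Å too short. The finished ring has a C4-C6 distance of 1.44 Å at the product end of the path and an S8-C7 distance of 1.73 Å.

Turning to the bonds themselves, charges are IAO charges and bond orders are Wiberg bond orders in the IAO basis, at B3LYP-D3(BJ)/def2-SVP. At the saddle point, the bond order of C4-C6 at the transition state, 0.21, and that of S8-C7, 0.22, are about the same. The two bonds of the old multiple systems show a C4-N1 bond order of 2.19 at the transition state and a C6-C7 bond order of 2.53. Between the molecules, partner A has given up 0.08 e of charge at the transition state, and partner B has taken up 0.08 e of charge at the transition state. Along the path the bonds change in one stage. C4-C6 has covered 17% of the way to its product bond order at the transition state, and S8-C7 has covered 19% of the way to its product bond order. At the transition state, S8-C7 and C4-C6 are about equally far along. On average the two forming bonds stand at 18% of their change in bond order at the transition state. As for its place on the path, the blind forecast that the transition state would be early holds: the transition state is early.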